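Let us put the acetyl member on the board, `CC(=O)/[CH:5]=[S+:3]/[O-:7].CC(C)(C)[C:4]#[CH:8]>>CC(=O)[C@@H:5]1[S:3][O:7][CH:8]=[C:4]1C(C)(C)C`, and name the bonds we have to make: C5-C4 and O7-C8 are the two that form. In the drawing nothing breaks outright. C5-S3 drops to a single bond, and C4-C8 goes from a triple to a double bond. As drawn, S3 carries the formal plus and O7 the formal minus, with S3 standing between C5 and O7. The partner `[CH:8]#[C:4]C(C)(C)C` brings C4, which carries the tert-butyl group, and C8, which carries one hydrogen. The product `CC(=O)[C@@H:5]1[S:3][O:7][CH:8]=[C:4]1C(C)(C)C` has a ring of five atoms: C5, S3, O7, C8 and C4. At the transition state the reacting atoms form a ring of five atoms as well, and that is the case in each of the four members.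

What changes from member to member is the group on C5, one of the atoms that takes up a new bond. The partner with the tert-butyl group stays the same throughout. Beside the acetyl reactant `CC(=O)/[CH:5]=[S+:3]/[O-:7]` we write the other three: `C/[CH:5]=[S+:3]/[O-:7]` for the methyl member, `O=C(/[CH:5]=[S+:3]/[O-:7])C(F)(F)F` for the trifluoroacetyl member and `N#CC/[CH:5]=[S+:3]/[O-:7]` for the cyanomethyl member. Reading each group outward from C5, we can sort the four into two pairs. In the acetyl and trifluoroacetyl members a carbonyl carbon is bonded directly to C5. That carbonyl carbon bears a methyl group in the acetyl member and a trifluoromethyl group in the trifluoroacetyl member. In the methyl and cyanomethyl members the carbon on C5 has only single bonds. In the cyanomethyl member that carbon is a methylene carrying the cyano group, which puts the cyano carbon two bonds from C5. The acetyl and trifluoroacetyl members are s-trans at the transition state.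

Three questions now stand on the board. How high is the climb to the transition state for each group? Which other quantities change from member to member beside that climb? And how far have C5-C4 and O7-C8 come at the transition state?

Before we write any energy, we fix the convention: energies are given in electronic energy at ωB97M-V/def2-TZVP//B3LYP-D3(BJ)/def2-SVP in the gas phase and a barrier is counted from the separated molecules, unless something else is named. We start with the acetyl and methyl members, one from each pair: the barrier in electronic energy above the separated molecules at ωB97M-V/def2-TZVP//B3LYP-D3(BJ)/def2-SVP in the gas phase for the methyl member, 25.9 kcal/mol, is higher than that for the acetyl member, 23.8 kcal/mol. Then we take the remaining two, again one from each pair: the barrier in electronic energy above the separated molecules at ωB97M-V/def2-TZVP//B3LYP-D3(BJ)/def2-SVP in the gas phase for the trifluoroacetyl member, 24.9 kcal/mol, and that for the cyanomethyl member, 24.6 kcal/mol, are about the same. Over the four members the calculation finds a range of 2.1 kcal/mol between the lowest and the highest value of the barrier in electronic energy above the separated molecules at ωB97M-V/def2-TZVP//B3LYP-D3(BJ)/def2-SVP in the gas phase in the series.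

Now the reaction energy. How does it run across the four groups, once the ring is closed? In rising order of the reaction energy in electronic energy between the separate, relaxed molecules of the two sides at ωB97M-V/def2-TZVP//B3LYP-D3(BJ)/def2-SVP in the gas phase: the cyanomethyl member, -52.5 kcal/mol, and the trifluoroacetyl member, -51.9 kcal/mol, and the acetyl member, -51.7 kcal/mol, about the same; the methyl member, -48.0 kcal/mol.

Next we go back to the transition state itself. Where on the path does it stand, and how evenly have the new bonds come? For these questions we add a second convention: the bond orders are of Wiberg's kind, in the IAO basis and the charges are IAO charges, at B3LYP-D3(BJ)/def2-SVP. On the position along the path, the transition state is early in all four members. We then write the two forming distances for each member, taking the pairs in turn. The optimised structures have C5-C4 at 2.37 Å and O7-C8 at 2.03 Å at the transition state of the acetyl member, and C5-C4 at 2.41 Å and O7-C8 at 2.00 Å at the transition state of the trifluoroacetyl member. In the other pair they have C5-C4 at 2.38 Å and O7-C8 at 2.03 Å at the transition state of the methyl member, and C5-C4 at 2.36 Å and O7-C8 at 2.05 Å at the transition state of the cyanomethyl member. As for how evenly the bonds have come, O7-C8 and C5-C4 are about equally far along at the transition state of the acetyl member. C5-C4 and O7-C8 are about equally far along at the transition state of the methyl member, and at the transition state of the cyanomethyl member, C5-C4 and O7-C8 are about equally far along.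

Then we turn to the charges, beginning with the carbon that bears the varied group. In rising order of the charge on C5 at the transition state: the trifluoroacetyl member, -0.37 e, and the acetyl member, -0.35 e, about the same; the cyanomethyl member, -0.30 e, and the methyl member, -0.28 e, about the same. At the other end of that new bond, on the carbon next to the tert-butyl group, in rising order of the charge on C4 at the transition state: the methyl member, -0.11 e, and the cyanomethyl member, -0.09 e, about the same; the acetyl member, -0.06 e, and the trifluoroacetyl member, -0.05 e, about the same. What about O7, the atom drawn with the formal minus? The calculation places -0.65 e on O7 at the transition state of the acetyl member, and -0.63 e on O7 at the transition state of the trifluoroacetyl member. In the other pair it places -0.68 e on O7 at the transition state of the methyl member, and -0.67 e on O7 at the transition state of the cyanomethyl member.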